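In the step `C[C:5]1=[CH:7][S:9][C@H:1]1C(=O)C(F)(F)F>>C/[C:5]([CH:7]=[S:9])=[CH:1]\C(=O)C(F)(F)F`, which bonds change between the labelled atoms, what barrier do two kinds of calculation give, and what is to be allowed for on a next step of its class?

S9-C1 is the one bond to be broken, and no bond has to be made between atoms that were unbonded. As drawn, from left to right, this step is a four-electron ring opening of a 2H-thiete. The reactant holds a four-membered ring with one sulfur atom and one carbon-carbon double bond. C5 carries a methyl group and C7 a hydrogen. C1 is a stereocentre bearing a hydrogen and the trifluoroacetyl group, a ketone carbonyl with a trifluoromethyl group on it. S9 is bonded to C7 and C1 and carries nothing else. S9-C7 rises to a double bond, C5-C1 rises to a double bond, and C7-C5 drops to a single bond. The product is an open chain ending in S9, with C1 now an alkene carbon whose trifluoroacetyl group stands cis to the methyl group on C5.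

On geometries from B3LYP-D3(BJ)/def2-SVP throughout: electronic energies in the gas phase, with barriers from the reactant at its lowest located minimum. 24.2 kcal/mol at B3LYP-D3(BJ)/def2-SVP, 31.6 kcal/mol at ωB97M-V/def2-TZVP: this step's barrier moves by +7.4 kcal/mol between the two. In its class 106 steps are computed alike, median move +6.3 kcal/mol; eight of ten moves range from +5.5 kcal/mol to +7.8 kcal/mol: this step lies inside that span. What carries over to a next step computed alike is the barrier at B3LYP-D3(BJ)/def2-SVP plus the class's median, with an allowance of 1.5 kcal/mol, as an estimate of the barrier at ωB97M-V/def2-TZVP: among the steps counted the allowance covered eight of ten or more. By themselves this step's two barriers differ by 7.4 kcal/mol; with the median added the sum reads 30.5 kcal/mol and misses by 1.1 kcal/mol: within the allowance. The 106 steps counted include this step.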